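`C[C:6]#[N+:4][O-:5].CO[C:1]1=[CH:2]CCC1=O`

Groups on the reacting atoms, straight from the drawing: C1 carries a methoxy group and sits right beside the ring's carbonyl carbon, C2 carries one hydrogen and is joined to a ring methylene, and C6 carries a methyl group. C1 and C2 are the two ends of the double bond in `CO[C:1]1=[CH:2]CCC1=O`, a cyclopentenone with its methoxy group on the double-bond carbon next to the carbonyl. That ring has five atoms: C1, C2, two methylene carbons and the carbonyl carbon. The other molecule is acetonitrile oxide, `C[C:6]#[N+:4][O-:5]`. Its chain is short: the methyl group on C6, C6 triply bonded to N4, and O5 on N4, with a formal positive charge on N4 and a formal negative charge on O5. So C6 and O5 are the two ends of this chain, with N4 between them.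

The whole reaction, labels included: `C[C:6]#[N+:4][O-:5].CO[C:1]1=[CH:2]CCC1=O>>CO[C@@:1]12C(=O)CC[C@@H:2]1[O:5][N:4]=[C:6]2C`. Two bonds form in the same step, C6-C1 at one end of the chain and O5-C2 at the other. C1-C2 drops to a single bond, and C6-N4, drawn triple in the reactant, is drawn double in the product. The reacting atoms C1, C2, O5, N4 and C6 make a ring of five atoms at the transition state.

Where everything ends up in the product, `CO[C@@:1]12C(=O)CC[C@@H:2]1[O:5][N:4]=[C:6]2C`: a five-membered isoxazoline ring and the old carbocycle, now a cyclopentanone, share C1 and C2. C1 keeps its methoxy group and the neighbouring carbonyl carbon, and it now has four non-hydrogen neighbours, with C6 among them. C2 keeps its hydrogen and its ring methylene and now carries O5. The methyl group stays on C6, and O5 stays on N4. Both C1 and C2 are drawn as stereocentres.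

A card of this reaction's class is counted over 34 reactions that we have computed ourselves, each with a path that joins its two ends; each is, as drawn, a 1,3-dipolar cycloaddition of a nitrile oxide to an alkene; all of them pair a nitrile oxide with a cyclic enone, come from parent structures in which the group on the nitrile oxide's carbon and the group on the double-bond carbon beside the carbonyl carbon of the cyclopentenone are varied, and have 10 to 12 non-hydrogen atoms in all. Energies are electronic energies at ωB97M-V/def2-TZVP//B3LYP-D3(BJ)/def2-SVP in the gas phase; a barrier counts from the separated molecules. Eight of ten barriers of the card lie between 8.8 kcal/mol and 15.0 kcal/mol; the median is 12.2 kcal/mol. How far such an estimate carries, the members show: left out in turn and given the median of the others, they are missed by 2.3 kcal/mol on the mean; for 41% of them the estimate lies within two kcal/mol. Left out in its turn, this reaction is given 12.0 kcal/mol. Calculated, the barrier is 13.8 kcal/mol. Against the card's middle eight tenths this barrier lies inside the span. The estimate is 1.8 kcal/mol too low; this miss is about as large as the card's mean error, 2.3 kcal/mol. At the saddle point, for C6-C1 eight of ten of the card's reactions have 2.11 Å to 2.26 Å, the card estimates 2.21 Å, and the calculation gives 2.16 Å; for O5-C2 eight of ten of the card's reactions have 2.16 Å to 2.56 Å, the card estimates 2.31 Å, and the calculation gives 2.14 Å. By how far its bonds have changed, this is an early transition state.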